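In `FC(F)(F)[C:2]#[N+:4][S-:9].C1C[C:8](=[O:7])CCO1>>FC(F)(F)[C:2]1=[N:4][S:9][O:7][C:8]12CCOCC2`, a trifluoromethyl group sits on C2 of the nitrile sulfide, and two ring methylene groups flank the carbonyl carbon C8 of the ketone. The step drawn here, read from left to right, is a 1,3-dipolar cycloaddition of a nitrile sulfide to a carbonyl group. This way round is one of two ways in which these two partners could add; calculation alone does not settle which way such partners take in an experiment. The nitrile sulfide is a chain of three atoms, C2, N4 and S9, drawn with a triple bond C2-N4, a formal positive charge on N4 and a formal negative charge on S9. Its two ends, C2 and S9, are the atoms that react. The ketone is a six-membered ring with an ether oxygen two methylene groups away from C8 on either side, and its carbonyl group, C8 and O7, is the part that reacts. Two bonds form: C2-C8 joins the carbon end of the chain to the carbonyl carbon, and S9-O7 joins the sulfur end to the carbonyl oxygen. The carbon-oxygen double bond C8-O7 drops to a single bond, and C2-N4 goes from triple to double. New in the product is a five-membered ring of C2, N4, S9, O7 and C8, and the formal charges are gone. C8 now bears O7, C2 and its two methylene groups, as the spiro centre shared by both rings; C2 now bears a double bond to N4 beside the trifluoromethyl group. In this class two molecules meet at the saddle point; its barriers here are measured from the separated molecules, at B3LYP-D3(BJ)/def2-SVP, on that level's own geometries and harmonic frequencies, each gas ideal at 1 atm, 298.15 K. The Gibbs free energy of activation is the electronic barrier plus the changes in zero-point energy and thermal enthalpy, plus the entropy term, which is minus the temperature times the change in entropy. A barrier of 27.0 kcal/mol in free energy stands beside this step's electronic barrier of 12.2 kcal/mol: the correction is +14.8 kcal/mol. Taken alone the entropy term amounts to +14.4 kcal/mol; joining two freely moving molecules into one unit at the saddle point trades translation and rotation for vibration. +13.8 kcal/mol is the median correction over 52 of the class's steps, and +12.3 kcal/mol to +15.1 kcal/mol holds four in five of them; the step told here lies inside that range. Adding 13.8 kcal/mol to the electronic barrier of each of these steps gave the one in free energy to within 1.5 kcal/mol in at least four cases in five: the margin to keep. 12.2 kcal/mol plus 13.8 kcal/mol makes 26.0 kcal/mol; computed: 27.0 kcal/mol; the gap, 1.0 kcal/mol, lies inside the margin.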